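`[OH:7][C@@H]([c:3]1[n:4](-[c:8]2[cH:6]cc(c[c:5]2[Cl:9])Cl)[n:1]nc1C(OCC)=O)[C@H]([C@H](C)O)O`

The moving part is the bond N4-C8. It ties the triazole ring to the benzene ring. `[OH:7][C@@H]([c:3]1[n:4](-[c:8]2[cH:6]cc(c[c:5]2[Cl:9])Cl)[n:1]nc1C(OCC)=O)[C@H]([C@H](C)O)O` What happens here is the passage of two linked aromatic rings through one plane. An ethyl ester sits on the triazole, and a second chlorine sits on the benzene ring. I leave those aside and read the labels one by one. Of the four atoms beside the axis, N1 is bare, C3 bears a branched alkyl carbon, C6 bears a hydrogen and C5 bears a chlorine. Going through the plane brings C3 past C6 and N1 past C5. Both geometries and energies were taken from a neural network potential, OrbMol v2.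

The forecaster reasoned that the branched carbinol carbon on C3 and the chlorine Cl9 on C5 together pushed the rings towards a square arrangement at the start. An electron-poor triazole, it judged, gained too little from overlap across N4-C8 to oppose this. It allowed a twist slightly off square, as the side chain leaned and its hydroxyl groups might seek the aryl face or the chlorine. It took the requested passage as the easier of the two flat ones, since the large groups stayed apart, yet it saw two costly contacts: the carbinol carbon pressing on H6, and Cl9 meeting the lone pair on N1. It expected the wide outer angles of the triazole, some splaying at N4 and C8, and a turn of the side chain that aimed its hydrogen at H6 to relieve part of this. That turn might give up hydroxyl contacts held at the minimum, which added a little, while a small gain in conjugation took a little back. The forecaster therefore settled on a moderate barrier.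

Now the calculation. I begin with the twist. The twist about N4-C8 passes from about 75° through 2° at the transition state to about 85°. On the twist at the start the forecaster named 79°, which is about 4° too wide. Next I take the contacts. On the edge where C3 faces C6, the closest contact at the saddle point is O7···H6 at 1.95 Å. At the saddle point, where N1 meets C5, N1···Cl9 is down to 2.80 Å. The potential imitates ωB97M-V with def2-TZVPD. I check the frame too. At the transition state the dihedral angle C3-N4-C8-C5 comes to 177°. The angle N4-C8-C6 passes from 121° through 118° in the transition structure to 120°. N4-C8 runs from 1.43 Å in the form it leaves to 1.44 Å in the transition structure and to 1.43 Å in the form it reaches. Barriers count from the first minimum, as gas-phase electronic energy. I read a climb of 16.7 kcal/mol to the saddle point. The path was followed from a single starting conformer. For the barrier the guess was 9.5 kcal/mol, 7.2 kcal/mol too low. The end minus the start comes to 0.9 kcal/mol, and the two count as level. Only this passage was computed, not the one that brings C3 past C5.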